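The forecaster looked first at the drawn step, `FC(F)(F)c1cccc([C:5]([CH:2]=[C:6]=[O:8])=[O:7])c1.FC(F)(F)[CH:4]=[O:1]>>FC(F)(F)c1cccc([C:5]2=[CH:2][C:6](=[O:8])[O:1][C@@H:4](C(F)(F)F)[O:7]2)c1`. The step drawn here, read from left to right, is a [4+2] cycloaddition of an alpha-oxoketene with a carbonyl compound to a 1,3-dioxin-4-one. Partner A is `[O:8]=[C:6]=[CH:2][C:5](=[O:7])c1cccc(C(F)(F)F)c1`, which bears C2, C5, C6, O7 and O8, and partner B is `[O:1]=[CH:4]C(F)(F)F`, which bears O1 and C4.

What do the structures show? In partner A, C5 carries the carbonyl oxygen O7 and the meta-trifluoromethylphenyl ring, and C2 links C5 to the ketene carbon C6, which ends in O8. In partner B, C4 carries O1, one hydrogen and the trifluoromethyl group. Two bonds form, O7-C4 and C6-O1. In the drawn product C5-C2 rises to a double bond, while O7-C5, C2-C6 and C4-O1 each drop to a single bond. The drawn product has a new six-membered ring.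

Where should the reaction begin? The forecaster reasoned that O8 and the acyl group on C5 would make C6 very electrophilic. It expected the lone pair of O1 to attack there and C6-O1 to be the advanced contact at the transition state. The forecaster thought that O7 would be a weak nucleophile, and it expected O7-C4 to stay long.

What should the trifluoromethyl group on C4 do to the climb? The forecaster judged that this group would help the O7-C4 contact but would make O1 a weaker donor. It expected these two effects to roughly cancel, so the barrier should stay low.

Where on the path should the transition state lie? The forecaster reasoned that turning a ketene and a carbonyl into two single carbon-oxygen bonds would release much energy, and that this would push the transition state toward the reactant side. The forecaster concluded that the transition state would be early.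

Now the calculation. The search for the saddle point ends at a structure with a single imaginary frequency of 148i cm-1. One convention applies from here on: barriers are counted from the separated molecules; unless something else is named they are given in electronic energy, in the gas phase, at ωB97M-V/def2-TZVP//B3LYP-D3(BJ)/def2-SVP.

How high is the climb? The path to the product has to cross a 2.6 kcal/mol barrier in electronic energy above the separated molecules at ωB97M-V/def2-TZVP//B3LYP-D3(BJ)/def2-SVP in the gas phase. The blind forecast of 13.0 kcal/mol for the barrier in electronic energy above the separated molecules at ωB97M-V/def2-TZVP//B3LYP-D3(BJ)/def2-SVP in the gas phase came out 10.4 kcal/mol too high. The whole step comes with a reaction energy of -33.5 kcal/mol in electronic energy between the separate, relaxed molecules of the two sides at ωB97M-V/def2-TZVP//B3LYP-D3(BJ)/def2-SVP in the gas phase.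

What does reaching the saddle-point shape cost each molecule? The calculation charges 9.8 kcal/mol of electronic energy to distort partner A into its transition-state shape at B3LYP-D3(BJ)/def2-SVP in the gas phase. Partner B needs 3.1 kcal/mol of electronic energy to distort partner B into its transition-state shape at B3LYP-D3(BJ)/def2-SVP in the gas phase. Against these costs stands an electronic interaction energy of -16.1 kcal/mol between the two distorted partners at the transition state at B3LYP-D3(BJ)/def2-SVP in the gas phase.

How do the frontier orbitals of the two molecules face each other? On this question, the gap from the HOMO of partner A to the LUMO of partner B at B3LYP-D3(BJ)/def2-SVP, 5.2 eV, is smaller than the gap from the HOMO of partner B to the LUMO of partner A at B3LYP-D3(BJ)/def2-SVP, 6.1 eV.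

What do the two new contacts measure at the saddle point? The optimised structure has O7-C4 measuring 2.07 Å at the transition state. The forecast of 2.35 Å for O7-C4 came out 0.28 Å too long. The contact at the ketene carbon comes to C6-O1 measuring 2.18 Å. The forecast of 1.85 Å for C6-O1 came out 0.33 Å too short. The path then closes with O7-C4 measuring 1.41 Å at the product end of the path and C6-O1 measuring 1.39 Å.

How far has the electronic change gone at the saddle point? The terms need fixing here: by bond order is meant the Wiberg bond order in the IAO basis, by charge the IAO charge, at B3LYP-D3(BJ)/def2-SVP. Between the molecules, partner A has given up 0.06 e of charge at the transition state, and partner B has taken up 0.06 e of charge at the transition state. The bonds of the reacting framework show C5-C2 with a bond order of 1.19 at the transition state, O7-C5 with a bond order of 1.58 and C2-C6 with a bond order of 1.47. The two remaining bonds on the list stand with C4-O1 with a bond order of 1.72 and O8-C6 with a bond order of 2.10. The new bonds have O7-C4 with a bond order of 0.22 and C6-O1 with a bond order of 0.16. O7-C4 stands at 20% of its change in bond order, and C6-O1 stands at 16% of its change in bond order. The two forming bonds have made 18% of their change in bond order on average. The blind forecast that the transition state would be early holds: the saddle point is early.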